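`CO[C:7]1=[CH:5][C@@H:1]2[C:11](=O)[O:4][C@H:3]1[C:2](c1ccccc1)=[CH:6]2`

Start with the drawing. In the bicyclic reactant a lactone forms the bridge: its carbonyl carbon C11 is bonded to the bridgehead C1, and its ring oxygen O4 is bonded to the other bridgehead, C3. Both carbon neighbours of C3 carry a group, C7 a methoxy group and C2 a phenyl ring. C7 is double-bonded to C5, and C2 is double-bonded to C6. C5 and C6 each carry one hydrogen and are both joined to C1.

The step as drawn is `CO[C:7]1=[CH:5][C@@H:1]2[C:11](=O)[O:4][C@H:3]1[C:2](c1ccccc1)=[CH:6]2>>O=[C:11]=[O:4].CO[c:7]1[cH:3][c:2](-c2ccccc2)[cH:6][cH:1][cH:5]1`.

The step drawn here, read from left to right, is a retro-Diels-Alder loss of carbon dioxide from the bicyclic adduct of a 2-pyrone and an alkyne.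

Reading the two sides, C1-C11 and C3-O4 break, and O4-C11 rises to a double bond as the bridge leaves as carbon dioxide. The six carbons left behind make a benzene ring, in which C3 stands between the carbons bearing the methoxy and phenyl groups.

From these structures one would expect a single event in which both bonds go at once. The forecaster reasoned that the benzene ring taking shape should ease the climb. It reasoned that the methoxy and phenyl groups should help a little too. It thought the reaction should be strongly downhill, since carbon dioxide and a benzene ring would both form.

Unless something else is named, an energy here is an electronic energy at ωB97M-V/def2-TZVP on geometries from B3LYP-D3(BJ)/def2-SVP in the gas phase, and a barrier is counted from the reactant at its lowest located minimum. The calculation places the saddle point at a barrier of 22.3 kcal/mol in electronic energy above the reactant at its lowest located minimum at ωB97M-V/def2-TZVP//B3LYP-D3(BJ)/def2-SVP in the gas phase. The blind forecast of 28.0 kcal/mol for the barrier in electronic energy above the reactant at its lowest located minimum at ωB97M-V/def2-TZVP//B3LYP-D3(BJ)/def2-SVP in the gas phase was 5.7 kcal/mol too high.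

That figure is electronic energy alone, so the next question is what the other kinds of energy say. Zero-point energy is the vibrational energy a molecule keeps even at absolute zero. With that term included, the climb stands at a barrier of 20.4 kcal/mol in electronic energy with zero-point energy above the reactant at its lowest located minimum at ωB97M-V/def2-TZVP//B3LYP-D3(BJ)/def2-SVP in the gas phase. For enthalpy, the computed figure is a barrier of 20.6 kcal/mol in enthalpy above the reactant at its lowest located minimum at ωB97M-V/def2-TZVP//B3LYP-D3(BJ)/def2-SVP in the gas phase. Free energy gives a barrier of 20.2 kcal/mol in free energy (harmonic, 1 atm) above the reactant at its lowest located minimum at ωB97M-V/def2-TZVP//B3LYP-D3(BJ)/def2-SVP in the gas phase. With the low modes handled after Grimme, the saddle point shows a barrier of 20.2 kcal/mol in free energy (low modes after Grimme, 1 atm) above the reactant at its lowest located minimum at ωB97M-V/def2-TZVP//B3LYP-D3(BJ)/def2-SVP in the gas phase. Changing the standard state gives a barrier of 20.2 kcal/mol in free energy (harmonic, 1 M) above the reactant at its lowest located minimum at ωB97M-V/def2-TZVP//B3LYP-D3(BJ)/def2-SVP in the gas phase, and for the Grimme treatment a barrier of 20.2 kcal/mol in free energy (low modes after Grimme, 1 M) above the reactant at its lowest located minimum at ωB97M-V/def2-TZVP//B3LYP-D3(BJ)/def2-SVP in the gas phase.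

Where does the count begin? It can also start at the end of the path itself, which gives a barrier of 22.3 kcal/mol in electronic energy above the minimum at the reactant end of the path at ωB97M-V/def2-TZVP//B3LYP-D3(BJ)/def2-SVP in the gas phase.

Last comes where the step leads. The path closes with a reaction energy of -45.1 kcal/mol in electronic energy between the minima at the two ends of the path at ωB97M-V/def2-TZVP//B3LYP-D3(BJ)/def2-SVP in the gas phase. The geometry method gives a reaction energy of -50.3 kcal/mol in electronic energy between the minima at the two ends of the path at B3LYP-D3(BJ)/def2-SVP in the gas phase. Separation gives a reaction energy of -41.6 kcal/mol in electronic energy between the separate, relaxed molecules of the two sides at ωB97M-V/def2-TZVP//B3LYP-D3(BJ)/def2-SVP in the gas phase. The blind forecast of -55.0 kcal/mol for the reaction energy in electronic energy between the separate, relaxed molecules of the two sides at ωB97M-V/def2-TZVP//B3LYP-D3(BJ)/def2-SVP in the gas phase was 13.4 kcal/mol too low.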